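A: Take `O=[C:9]1[NH:11]C[CH:1]1O>>O=[CH:9][C:1]1(O)C[NH:11]1` as the first reaction. Here C9-H1 forms and C1-N11 forms, while C1-H1 breaks and N11-C9 breaks. Beside it I put `O=[CH:2][CH2:4]C[CH:3]=[O:10]>>O=[CH:2][O:10][CH:3]1C[CH2:4]1`, the second reaction. There C4-C3 forms and C2-O10 forms, C4-C2 breaks, and C3-O10 drops to a single bond.

B: Walk me through the ring around C9.

A: The starting molecule is a four-membered cyclic amide. Its ring runs from C9 to N11, on to a methylene carbon, on to C1 and back to C9. C9 is the amide carbonyl carbon, N11 bears its own hydrogen, and C1 bears a hydroxyl group and H1. C1 starts as a secondary alcohol carbon.

B: H1 starts on C1 and ends on C9.

A: Yes, and N11 travels the opposite way, from C9 to C1. The two swap carbons across the bond that joins C1 and C9, and that bond itself stays. N11-C9 breaks, so the four-membered ring opens. C1-N11 forms, so a three-membered ring closes, made of C1, the methylene carbon and N11.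

B: C9 stands outside any ring at the end.

A: It sits on C1, with its oxygen still double-bonded and with H1 on it: a formyl group. The amide group is gone, and the product is an aziridine. C1 now bears the hydroxyl group, the formyl group, the ring nitrogen and the methylene carbon, and it ends as a carbon bearing both oxygen and nitrogen, with no hydrogen on it.

B: Now the chain in the second reaction, from C2 to C3.

A: The starting molecule is butanedial, an open chain with an aldehyde group at each end. C2 is one aldehyde carbon, C3 with O10 is the other, and C4 is the methylene carbon next to C2. Another methylene carbon lies between C4 and C3.

B: C2 starts on C4 and ends on O10.

A: Right. C4-C2 breaks and C2-O10 forms, and C2 keeps its own oxygen and its hydrogen. C2 ends as the carbon of a formate ester, with O10 as the ester oxygen.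

B: C4 and C3 end up bonded.

A: C4-C3 forms, and it closes a three-membered ring of C3, C4 and the unlabelled methylene carbon. C3-O10 drops to a single bond, so O10 ends up linking C3 to C2. The product is cyclopropyl formate.

B: Place the hydrogens, starting with the ring around C1.

A: In the cyclic amide they sit on the methylene carbon, on N11, on the hydroxyl oxygen and on C1, where H1 is. H1 alone changes its atom. In butanedial they sit on the two aldehyde carbons and on the two methylene carbons, and each stays on its carbon from start to end.

B: C1, C9, H1 and N11 are the reacting atoms of the cyclic amide.

A: C2, C3, C4 and O10 are those of butanedial. In each reaction the reacting atoms form a ring of four atoms at the transition state.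

B: Set the carbonyl groups of the two drawings side by side.

A: Each reaction starts with a carbonyl group and ends with a formyl group and a three-membered ring. The formyl group stands on carbon in the aziridine and on oxygen in the ester. The cyclic amide carries a nitrogen and a hydroxyl group, and butanedial carries neither. One reaction turns a ring into another ring, the other makes a ring from an open chain. With the four reacting atoms of each drawing in view, in the first reaction a hydrogen is among the atoms whose bonds form or break, in the second reaction none is; both start from one molecule and end as one; the two are paired because their electronic barriers lie within 5.0 kcal/mol, their heavy atoms within three, they share no molecule and are not of one class.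

B: The hydroxyl group stays on C1 from start to end.

A: Each barrier is counted from the minimum at the reactant end of the path; all stand at ωB97M-V/def2-TZVP on geometries from B3LYP-D3(BJ)/def2-SVP in the gas phase. Temperature 298.15 K; zero-point and thermal terms from a frequency calculation at B3LYP-D3(BJ)/def2-SVP. From electronic energy to free energy, the first reaction's barrier in kcal/mol reads 76.6 (electronic energy), 73.6 (zero-point energy added), 73.2 (enthalpy), 74.0 (free energy, harmonic, 1 atm), 74.0 (free energy, low modes after Grimme, 1 M). From electronic energy to free energy, the second reaction's barrier in kcal/mol reads 71.9 (electronic energy), 71.2 (zero-point energy added), 70.6 (enthalpy), 72.6 (free energy, harmonic, 1 atm), 72.3 (free energy, low modes after Grimme, 1 M). Moving the standard state from 1 atm to 1 M leaves both free-energy barriers as they are: in each reaction one species goes in and one saddle point comes out. What is left of the last step once the standard state is set aside, 0.0 in the first reaction and -0.3 kcal/mol in the second, is the low modes' treatment after Grimme. In electronic energy the first reaction's barrier is the higher by 4.7 kcal/mol, in free energy (low modes after Grimme, 1 M) by 1.7 kcal/mol: the gap has shrunk by 3.0 kcal/mol. Zero-point energy changes the first reaction's barrier less the second's by -2.3, the step to enthalpy by +0.2, the step to free energy by -1.2 and the last step by +0.3 kcal/mol; a plus raises the first reaction's barrier against the second's. The largest of the four parts is that of zero-point energy; in 74 of every 100 pairs of this kind (a hydrogen at the changing bonds in one reaction alone; both from one molecule to one) chosen as this one is, computed alike, in which one step leads at all, the same step leads. Zero-point energy shifts the first reaction's barrier by -3.0 and the second reaction's by -0.7 kcal/mol; the lower of the two steps is the first reaction's.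

B: C1-H1 sits on the ring carbon that also bears the hydroxyl group, right beside the carbonyl carbon C9.

A: Counted off the drawings, the first reaction has five bonds to hydrogen at its start and the second six. The first reaction has five modes above 2,500 cm-1 in the reactant and four at the saddle point; the second has six and six; in both the first count equals the number of bonds to hydrogen atoms; C1-H1, the one bond to hydrogen that breaks in the first reaction, stands beside one such mode that is missing at its saddle point; the second reaction has no bond to hydrogen that breaks and keeps every such mode. The first reaction's zero-point step has -5.1 from the modes above 2,500 cm-1 and +2.1 kcal/mol from all other modes together, the second's +1.3 and -2.0 kcal/mol: the part of the modes above 2,500 cm-1 is the lower in the first reaction. The zero-point step is the lower where a hydrogen is among the atoms whose bonds form or break, as in 79 of 100 pairs of this kind; here every pair of the kind is counted, whichever step leads, and only the two zero-point steps are compared. The modes above 2,500 cm-1 are the stretches of the bonds to hydrogen; in the first reaction the hydrogen whose bond breaks has no such stretch at the saddle point, and that stretch's zero-point energy comes off the barrier; of the gap of 6.4 kcal/mol that the modes above 2,500 cm-1 put between the two zero-point steps, all other modes together close 4.1 kcal/mol again.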